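Student: In `C[C:7]1=[O+:6][N:2]=C([O-])NC1>>C[C:7]12CNC(=O)[N:2]1[O:6]2`, where along the path does the new ring close, and how high is the climb?

Tutor: Look at the ring of three atoms in which the new bond forms: C7, O6 and N2. In the reactant `C[C:7]1=[O+:6][N:2]=C([O-])NC1` these atoms are part of a six-membered ring. C7 carries the methyl group and is drawn with a double bond to O6, which bears the formal positive charge. O6 is joined in turn to N2, and N2 is drawn with a double bond to the carbon that holds the negatively charged oxygen. C7 and N2 both sit next to O6, yet they have no bond to each other.

In the product `C[C:7]12CNC(=O)[N:2]1[O:6]2` that gap is closed. C7-N2 forms, and with it C7, N2 and O6 make up a small ring fused to a five-membered ring that contains the carbonyl group. C7-O6 drops to a single bond, as does the double bond from N2 to carbon, while that carbon's bond to the negatively charged oxygen rises to a double bond. The formal charges of the reactant are gone in the drawn product.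

That leaves several things open. Where on the way from reactant to product does the transition state lie? How high is it? How close have C7 and N2 come at various places on the way, and what is the energy there? Does the path run through in one go, or does it pause?

Two conventions are needed for the answers. On the bonds, the charges are IAO charges and the bond orders are of Wiberg's kind, in the IAO basis. On the energies, what follows is electronic energy at B3LYP-D3(BJ)/def2-SVP in the gas phase wherever nothing else is named, with each barrier counted from the minimum at the reactant end of the path.

Start with the location of the saddle point. According to the calculation, the transition state lies at -5% of the stretch of the path in which the bonds change; judged by how far the bond changes have come, the transition state is early. The climb to it comes out as a 16.5 kcal/mol barrier in electronic energy above the minimum at the reactant end of the path at B3LYP-D3(BJ)/def2-SVP in the gas phase. A single-point energy on the same geometries gives a 12.7 kcal/mol barrier in electronic energy above the minimum at the reactant end of the path at ωB97M-V/def2-TZVP//B3LYP-D3(BJ)/def2-SVP in the gas phase.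

Now walk on past the saddle point and keep your eye on the distance between C7 and N2, the two atoms that flank O6. The computed path shows that at 26% of the stretch of the path in which the bonds change the electronic energy at B3LYP-D3(BJ)/def2-SVP in the gas phase is 14.0 kcal/mol above the minimum at the reactant end of the path, with C7-N2 at 2.00 Å (bond order 0.50).

How soon does the new bond reach the midpoint of its change? In the calculation, C7-N2 reaches half of its change at 39% of the stretch of the path in which the bonds change.

As for the question of a pause, the path has a single stage.

What remains is the product end of the stretch. Look there once again at the separation of C7 and N2 in the three-membered ring, and at where the energy stands relative to the starting minimum: at 97% of the stretch of the path in which the bonds change the electronic energy at B3LYP-D3(BJ)/def2-SVP in the gas phase is 10.6 kcal/mol below the minimum at the reactant end of the path, with C7-N2 at 1.53 Å (bond order 0.91).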